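The trimethylsilyl member: `C[Si](C)(C)[CH2:6]/[CH:9]=[CH:4]\[CH:5]=[CH2:7]>>C[Si](C)(C)/[CH:6]=[CH:9]/[CH:4]=[CH:5]\[CH3:7]`. The methoxy member: `CO[CH2:6]/[CH:9]=[CH:4]\[CH:5]=[CH2:7]>>CO/[CH:6]=[CH:9]/[CH:4]=[CH:5]\[CH3:7]`.

The pair shown is made of two reactions of a single class: from left to right as drawn, a [1,5]-sigmatropic hydrogen shift each time.

The one change between the two reactions is the group on C6: a trimethylsilyl group in the trimethylsilyl member, a methoxy group in the methoxy member. On the left-hand side of each reaction stands an open chain of five carbons: C6 is a saturated carbon carrying that group and H6, C9-C4 and C5-C7 are double bonds, and C7 is a methylene end. On the right-hand side stands the isomer with the former H6 on C7, now a methyl end. The right-hand side has the new H6-C7 bond; the H6-C6 bond is gone. C6-C9 rises to a double bond, as does C4-C5, while C9-C4 and C5-C7 each drop to a single bond. In each member the changed group is bonded to C6 on both sides, so it sits directly on an atom whose bonds change.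

One definition serves both members: right-hand side less left-hand side, taken between the reactant and the product, each at its lowest located minimum; two reaction energies within 1.0 kcal/mol of each other are too close to call; otherwise the more negative one is named as the lower; neither the kind of energy nor the level changes: each number is an electronic reaction energy at B3LYP-D3(BJ)/def2-SVP; the four numbers rest on the structures optimised in the gas phase.

The trimethylsilyl member's reaction energy in the gas phase amounts to -0.6 kcal/mol, the methoxy member's to -9.4 kcal/mol, so that the methoxy member lies 8.8 kcal/mol lower.

Taken in a conductor-like polarizable continuum model of toluene, the reaction energy is -0.4 kcal/mol in the trimethylsilyl member's case and -9.4 kcal/mol in the methoxy member's: the methoxy member is lower in reaction energy by 9.0 kcal/mol.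

On paper, the methoxy member's reaction forwards and the trimethylsilyl member's backwards add up to an exchange, whose energy is the methoxy member's reaction energy less the trimethylsilyl member's.

The step from the gas phase to the conductor-like model of toluene changes the reaction energy of the trimethylsilyl member by +0.2 kcal/mol and that of the methoxy member by 0.0 kcal/mol; the difference was -8.8 kcal/mol and becomes -9.0 kcal/mol: a change of 0.2 kcal/mol.

In this class, where 146 pairs of 105 reactions are counted, a reaction energy shifts by 0.2 kcal/mol in the median, a difference by 0.2 kcal/mol (sizes only); eight in ten differences change by 0.4 kcal/mol at most; ranking is possible in the gas phase for 81 pairs: in the conductor-like model of toluene the ranking comes out the same in 71, opposite in none, too close to call in 10; this pair is part of that count.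

If a further pair from the class is to be judged, the difference in the gas phase serves as the estimate in the conductor-like model of toluene, to within 0.4 kcal/mol eight times out of ten; of the 81 ranked pairs the ranking survives in 71; single reaction energies are shifted no more than differences in this class: 0.2 kcal/mol against 0.2 kcal/mol in the median; what is measured is the change of medium, not the error of the continuum model.

Carried over unchanged, this pair's difference would be off by 0.2 kcal/mol, within the 0.4 kcal/mol allowed; the ranking is the same both times: the methoxy member lies lower in the gas phase and in the conductor-like model of toluene.

How often such an estimate holds was counted on some computed cases of the class; for further cases it may hold less often.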